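`CC(=O)/[CH:6]=[N+:1](/C)[O-:5].C[Si](C)(C)[C:2]#[CH:3]`

Notes to self: start with what sits where. C6 carries an acetyl group and one hydrogen, N1 carries a methyl group and the formal positive charge, and O5 on N1 holds the formal negative charge. On the other partner, C2 bears the trimethylsilyl group and C3 bears a hydrogen. As drawn, the whole step is `CC(=O)/[CH:6]=[N+:1](/C)[O-:5].C[Si](C)(C)[C:2]#[CH:3]>>CC(=O)[C@H:6]1[N:1](C)[O:5][CH:3]=[C:2]1[Si](C)(C)C`.

As drawn, from left to right, this step is a 1,3-dipolar cycloaddition of a nitrone to an alkyne.

Two bonds form, C6-C2 and O5-C3, so a ring of five atoms closes through C6, N1, O5, C3 and C2. C6-N1 drops to a single bond and C2-C3 drops to a double bond. In the transition state on this path, the acetyl carbonyl group is s-trans to the reacting C6-N1 double bond.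

How high should the climb be? The forecaster reasoned that the acetyl group on C6 would lower the empty orbital of the nitrone. It reasoned that the alkyne was only weakly activated. The forecaster concluded that the barrier would sit somewhat above that of a well-matched alkyne. For the energy of the whole step, the forecaster argued that two new sigma bonds would replace an alkyne pi bond and the nitrone pi system. The forecaster expected ring closure and the new ring alkene to pay back part of that gain. It thought the silyl group on the alkene carbon would stabilise the product further. The forecaster concluded that the step would run downhill.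

Before any number: the level is ωB97M-V/def2-TZVP//B3LYP-D3(BJ)/def2-SVP in the gas phase, the energies are given in electronic energy and a barrier is counted from the separated molecules, unless something else is named. The saddle point then stands at a 9.4 kcal/mol barrier in electronic energy above the separated molecules at ωB97M-V/def2-TZVP//B3LYP-D3(BJ)/def2-SVP in the gas phase. The blind forecast of 15.0 kcal/mol for the barrier in electronic energy above the separated molecules at ωB97M-V/def2-TZVP//B3LYP-D3(BJ)/def2-SVP in the gas phase was 5.6 kcal/mol too high.

Now walk through the kinds of energy. Zero-point energy comes in with a 10.6 kcal/mol barrier in electronic energy with zero-point energy above the separated molecules at ωB97M-V/def2-TZVP//B3LYP-D3(BJ)/def2-SVP in the gas phase. Enthalpy gives a 10.0 kcal/mol barrier in enthalpy above the separated molecules at ωB97M-V/def2-TZVP//B3LYP-D3(BJ)/def2-SVP in the gas phase. Free energy brings a 23.7 kcal/mol barrier in free energy (harmonic, 1 atm) above the separated molecules at ωB97M-V/def2-TZVP//B3LYP-D3(BJ)/def2-SVP in the gas phase. For comparison on the geometry's own footing, the barrier, counted from the separated molecules, rises by 14.3 kcal/mol when free energy (harmonic, 1 atm) takes the place of electronic energy at B3LYP-D3(BJ)/def2-SVP in the gas phase.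

The treatment of low modes after Grimme gives each vibration an entropy between that of a harmonic oscillator and that of a free rotor, closer to the rotor the softer the vibration, and it leaves zero-point energy and enthalpy harmonic. With it the calculation has a 24.3 kcal/mol barrier in free energy (low modes after Grimme, 1 atm) above the separated molecules at ωB97M-V/def2-TZVP//B3LYP-D3(BJ)/def2-SVP in the gas phase. Changing the standard state brings a 21.8 kcal/mol barrier in free energy (harmonic, 1 M) above the separated molecules at ωB97M-V/def2-TZVP//B3LYP-D3(BJ)/def2-SVP in the gas phase. With both changes the saddle point stands at a 22.4 kcal/mol barrier in free energy (low modes after Grimme, 1 M) above the separated molecules at ωB97M-V/def2-TZVP//B3LYP-D3(BJ)/def2-SVP in the gas phase.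

Next, the level of theory. Keeping the structures of the saddle point and of the minima on both sides as B3LYP-D3(BJ)/def2-SVP gave them, the barrier in electronic energy above the separated molecules in the gas phase is 4.2 kcal/mol at B3LYP-D3(BJ)/def2-SVP, 14.8 kcal/mol at B3LYP/6-31G(d), 5.8 kcal/mol at M06-2X/6-31G(d), 7.0 kcal/mol at ωB97X-D/def2-SVP and 9.4 kcal/mol at ωB97M-V/def2-TZVP. Shift by shift, set against B3LYP-D3(BJ)/def2-SVP, B3LYP/6-31G(d)//B3LYP-D3(BJ)/def2-SVP raises the barrier, counted from the separated molecules, by 10.6 kcal/mol; both barriers are in electronic energy in the gas phase. Next, set against B3LYP-D3(BJ)/def2-SVP, M06-2X/6-31G(d)//B3LYP-D3(BJ)/def2-SVP raises the barrier, counted from the separated molecules, by 1.6 kcal/mol; both barriers are in electronic energy in the gas phase. And set against B3LYP-D3(BJ)/def2-SVP, ωB97X-D/def2-SVP//B3LYP-D3(BJ)/def2-SVP raises the barrier, counted from the separated molecules, by 2.8 kcal/mol; both barriers are in electronic energy in the gas phase.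

Last, where the step leads. The path ends with a reaction energy of -38.8 kcal/mol in electronic energy between the minima at the two ends of the path at ωB97M-V/def2-TZVP//B3LYP-D3(BJ)/def2-SVP in the gas phase. The geometry's own level has a reaction energy of -34.9 kcal/mol in electronic energy between the minima at the two ends of the path at B3LYP-D3(BJ)/def2-SVP in the gas phase. The separated molecules show a reaction energy of -46.4 kcal/mol in electronic energy between the separate, relaxed molecules of the two sides at ωB97M-V/def2-TZVP//B3LYP-D3(BJ)/def2-SVP in the gas phase. The blind forecast of -36.0 kcal/mol for the reaction energy in electronic energy between the separate, relaxed molecules of the two sides at ωB97M-V/def2-TZVP//B3LYP-D3(BJ)/def2-SVP in the gas phase was 10.4 kcal/mol too high.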